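What has to happen to the bonds when `N#CC[C:8]1=[C:4](Cl)[CH2:7][O:6][C:2](=O)[CH2:9]1>>N#CC[C:8]([C:4](Cl)=[CH2:7])=[CH2:9].O=[C:2]=[O:6]` is read from left to right?

Two bonds have to break, C9-C2 and C7-O6, and what has to be made is a second bond between atoms already joined: C9-C8, C4-C7 and O6-C2 each rise to a double bond, while C8-C4 drops to a single bond. The step drawn here, read from left to right, is a retro-hetero-Diels-Alder loss of carbon dioxide from a 3,6-dihydro-2-pyranone to a diene.

Take the reactant, `N#CC[C:8]1=[C:4](Cl)[CH2:7][O:6][C:2](=O)[CH2:9]1`, atom by atom. It is a cyclic ester, a six-membered ring of five carbons and one oxygen, closed through C2, O6, C7, C4, C8 and C9. C2 is the carbonyl carbon, bonded to O6 in the ring and carrying the exocyclic oxygen. C7 and C9 are both methylene carbons, C7 bonded to O6 and C9 to C2. C4 carries the chlorine, C8 carries a cyanomethyl group, and these two are the carbons of the ring double bond. The ring opens into two molecules. One is carbon dioxide, `O=[C:2]=[O:6]`, made of C2, O6 and the exocyclic oxygen. The other is the diene `[CH2:7]=[C:4](Cl)[C:8](=[CH2:9])CC#N`, whose chain runs C9, C8, C4, C7.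

All barriers rest on electronic energies from B3LYP-D3(BJ)/def2-SVP; each barrier stands above the reactant at its lowest located minimum; no structure was relaxed in a solvent model: each such model acts on the gas-phase geometries as they are. This step's barrier is 43.7 kcal/mol in the gas phase and 42.6 kcal/mol in a conductor-like polarizable continuum model of toluene: the change of medium shifts the barrier by -1.1 kcal/mol. Among the steps counted for the class, 493 in all, a median shift of -1.2 kcal/mol is found, and a span of -2.2 kcal/mol to -0.4 kcal/mol for eight of ten; this step is one of the counted; it lies within that span. Turning to a further step of this class, the barrier in the conductor-like model of toluene is estimated as the one in the gas phase less 1.2 kcal/mol, plus or minus 1.0 kcal/mol, the farthest that the span runs from its median; no error of a continuum model is in that margin, only the spread of the shift; more than half of the median shift is margin here (1.0 kcal/mol of 1.2 kcal/mol): the direction carries to a further step, the size much less so. This step's barrier by the rule is 43.7 kcal/mol less 1.2 kcal/mol, which is 42.5 kcal/mol; in the conductor-like model of toluene the calculation finds 42.6 kcal/mol, a distance of 0.1 kcal/mol, inside the margin; with nothing taken off the gap would be 1.1 kcal/mol.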